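The bonds at stake can be read from `O=C[C:8]1=[CH:4][CH2:6][C:3]1=O>>O=C[C:8]([CH:4]=[CH2:6])=[C:3]=O`. C3-C6 breaks. C3-C8 rises to a double bond, C4-C6 rises to a double bond, and C8-C4 drops to a single bond. The reactant as drawn holds a four-membered ring, and the product as drawn holds none. The formyl group stays on C8 throughout.

The step drawn here, read from left to right, is an electrocyclic ring opening of a cyclobutenone to a vinylketene.

A sceptic hears "the barrier" and asks what has to be known before the word means anything. How high is the saddle point? Which minimum serves as the zero? Which level of theory supplies the energy, and does the number stay put in another medium?

The convention comes before any number: barriers are counted from the reactant at its lowest located minimum; unless something else is named they are given in electronic energy, in the gas phase, at ωB97M-V/def2-TZVP//B3LYP-D3(BJ)/def2-SVP. The calculation places this saddle point at a 25.2 kcal/mol barrier in electronic energy above the reactant at its lowest located minimum at ωB97M-V/def2-TZVP//B3LYP-D3(BJ)/def2-SVP in the gas phase.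

Now the starting point. What does the count become if it begins at the minimum that the path itself reaches at its reactant end? The computed figure is a 24.0 kcal/mol barrier in electronic energy above the minimum at the reactant end of the path at ωB97M-V/def2-TZVP//B3LYP-D3(BJ)/def2-SVP in the gas phase.

Next comes the level of theory. Keep the structures and change only the method of taking their energies: the barrier in electronic energy above the reactant at its lowest located minimum in the gas phase, always with the saddle point and the minima on both sides as optimised at B3LYP-D3(BJ)/def2-SVP, comes to 22.0 kcal/mol at B3LYP-D3(BJ)/def2-SVP, 22.7 kcal/mol at B3LYP-D3(BJ)/6-31G(d), 25.0 kcal/mol at M06-2X/6-311+G(d,p), 23.4 kcal/mol at PBE0-D3(BJ)/def2-TZVP and 25.2 kcal/mol at ωB97M-V/def2-TZVP. How far does each of the other levels stand from the level that produced the geometries? Take them one at a time. Set against B3LYP-D3(BJ)/def2-SVP, B3LYP-D3(BJ)/6-31G(d)//B3LYP-D3(BJ)/def2-SVP moves the barrier, counted from the reactant at its lowest located minimum, by 0.7 kcal/mol, which counts as about the same, both in electronic energy in the gas phase. The second comparison runs like this: set against B3LYP-D3(BJ)/def2-SVP, M06-2X/6-311+G(d,p)//B3LYP-D3(BJ)/def2-SVP raises the barrier, counted from the reactant at its lowest located minimum, by 3.0 kcal/mol, both in electronic energy in the gas phase. For the third, set against B3LYP-D3(BJ)/def2-SVP, PBE0-D3(BJ)/def2-TZVP//B3LYP-D3(BJ)/def2-SVP raises the barrier, counted from the reactant at its lowest located minimum, by 1.4 kcal/mol, both in electronic energy in the gas phase.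

Does the medium move the number? Four continuum treatments address that question, each taken on its own. Going from the gas phase to a conductor-like polarizable continuum model of acetonitrile at B3LYP-D3(BJ)/def2-SVP, in electronic energy, moves the barrier, counted from the reactant at its lowest located minimum, by 0.3 kcal/mol, which counts as about the same. The second treatment of that medium gives its own answer: going from the gas phase to the SMD (solvation model based on density) continuum model of acetonitrile at B3LYP-D3(BJ)/def2-SVP, in electronic energy, raises the barrier, counted from the reactant at its lowest located minimum, by 1.2 kcal/mol. Then comes the other medium: going from the gas phase to a conductor-like polarizable continuum model of toluene at B3LYP-D3(BJ)/def2-SVP, in electronic energy, moves the barrier, counted from the reactant at its lowest located minimum, by 0.3 kcal/mol, which counts as about the same. Its second treatment completes the round: going from the gas phase to the SMD (solvation model based on density) continuum model of toluene at B3LYP-D3(BJ)/def2-SVP, in electronic energy, raises the barrier, counted from the reactant at its lowest located minimum, by 1.3 kcal/mol.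

Where does the step lead? The opening has a reaction energy in electronic energy between the minima at the two ends of the path at B3LYP-D3(BJ)/def2-SVP in the gas phase that comes to -10.9 kcal/mol. The same path has a reaction energy in electronic energy between the minima at the two ends of the path at ωB97M-V/def2-TZVP//B3LYP-D3(BJ)/def2-SVP in the gas phase that comes to -8.7 kcal/mol.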